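The forecaster could see the drawn structures, the bonds that change, the level and the medium, and it could see no number of the calculation. The step on the page is this: `O=c1o[cH:9][cH:1][c:5](-c2ccccc2)[cH:4]1.[CH:3]#[CH:8]>>O=C1O[C@@H:9]2[CH:1]=[C:5](c3ccccc3)[C@H:4]1[CH:3]=[CH:8]2`. As drawn, from left to right, this step is a Diels-Alder reaction of a 2-pyrone with an alkyne. Partner A is `O=c1[cH:4][c:5](-c2ccccc2)[cH:1][cH:9]o1`, which bears C1, C4, C5 and C9, and partner B is `[CH:3]#[CH:8]`, which bears C3 and C8.

Partner B is a bare triple bond with one hydrogen on each carbon. The ring of partner A holds four carbons in a row, C9, C1, C5 and C4, between the ring oxygen and the carbonyl carbon. C9 is bonded to the ring oxygen, C4 is bonded to the carbonyl carbon, and the phenyl group stands on C5. Two bonds form, C4-C3 and C9-C8, and none is drawn as breaking. The product is drawn with a new six-membered carbon ring, bridged by the ester group. On the product side C5-C1 rises to a double bond, C4-C5 drops to a single bond, C1-C9 drops to a single bond and C3-C8 drops from a triple to a double bond.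

The forecaster reasoned that the cost of the step would lie in the pyrone ring giving up its stabilisation and in the distortion of both partners. It reasoned that the bending of partner B would weigh especially. The forecaster argued that partner B was a poor dienophile, and it expected a barrier above what simple dienes give with alkenes. The forecaster mistakenly thought that the ring oxygen would make C9 electron-rich and that the carbonyl would make C4 electron-poor; in fact these groups make C4 the electron-rich end and C9 the electron-poor one. The forecaster judged that the polarization it had assumed should put C9-C8 slightly ahead of C4-C3. It reasoned, probably wrongly, that the phenyl group on C5 would push weakly the same way; a phenyl group there usually favours bonding at C4. The forecaster pictured a central transition state, with the two forming bonds close in length.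

The calculation locates a saddle point with a single imaginary frequency of 540i cm-1. The optimised structure has C4-C3 at 2.23 Å at the transition state. The forecast of 2.27 Å for C4-C3 came out 0.04 Å too long, which counts as a hit. The other new bond shows C9-C8 at 2.22 Å, and the forecast of 2.21 Å for C9-C8 came out 0.01 Å too short, which counts as a hit. For scale, the finished bonds are C4-C3 at 1.52 Å at the product end of the path and C9-C8 at 1.52 Å.

Distance is one measure of the reaction's progress, and electron sharing is another. The bond orders are of Wiberg's kind, in the IAO basis and the charges are IAO charges, at B3LYP-D3(BJ)/def2-SVP. The two new bonds show C4-C3 with a bond order of 0.33 at the transition state and C9-C8 with a bond order of 0.33. On average the two forming bonds stand at 34% of their change in bond order. The blind forecast that the transition state would be central does not hold: the transition state is early. At the transition state, C9-C8 and C4-C3 are about equally far along. Inside partner A stand C5-C1 with a bond order of 1.39 at the transition state, C4-C5 with a bond order of 1.35 and C1-C9 with a bond order of 1.40. Partner B shows C3-C8 with a bond order of 2.53. Of the stretching of the two forming bonds in the imaginary mode, C4-C3 makes up 46%. The path has a single stage.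

Now the energy. Barriers are counted from the complex of the two partners; unless something else is named they are given in electronic energy, in the gas phase, at ωB97M-V/def2-TZVP//B3LYP-D3(BJ)/def2-SVP. Partner A brings the HOMO of partner A at -6.5 eV at B3LYP-D3(BJ)/def2-SVP and the LUMO of partner A at -2.1 eV at B3LYP-D3(BJ)/def2-SVP. Partner B brings the HOMO of partner B at -8.0 eV at B3LYP-D3(BJ)/def2-SVP and the LUMO of partner B at 1.0 eV at B3LYP-D3(BJ)/def2-SVP. Between the two, the gap from the HOMO of partner A to the LUMO of partner B at B3LYP-D3(BJ)/def2-SVP, 7.5 eV, is larger than the gap from the HOMO of partner B to the LUMO of partner A at B3LYP-D3(BJ)/def2-SVP, 5.8 eV.

The next thing to ask is what it costs to reshape the two partners. The electronic distortion energy of partner A at B3LYP-D3(BJ)/def2-SVP in the gas phase, 18.6 kcal/mol, is larger than that of partner B, 11.8 kcal/mol. The guess that the bending of partner B would weigh especially does not hold at this level, where partner A costs more to distort. Their contact brings an electronic interaction energy of -11.5 kcal/mol between the two distorted partners at the transition state at B3LYP-D3(BJ)/def2-SVP in the gas phase. The 18.6 kcal/mol of electronic energy to distort partner A, the 11.8 kcal/mol of electronic energy to distort partner B and the electronic interaction energy of -11.5 kcal/mol between them add up to the barrier of 18.9 kcal/mol in electronic energy above the separated molecules at B3LYP-D3(BJ)/def2-SVP in the gas phase.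

The whole step comes with a -36.0 kcal/mol reaction energy in electronic energy between the minima at the two ends of the path at ωB97M-V/def2-TZVP//B3LYP-D3(BJ)/def2-SVP in the gas phase. For the climb itself, the calculation gives a barrier in electronic energy above the complex of the two partners at ωB97M-V/def2-TZVP//B3LYP-D3(BJ)/def2-SVP in the gas phase that comes to 26.9 kcal/mol. The blind forecast of 28.0 kcal/mol for the barrier in electronic energy above the complex of the two partners at ωB97M-V/def2-TZVP//B3LYP-D3(BJ)/def2-SVP in the gas phase came out 1.1 kcal/mol too high, which counts as a hit.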